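`[CH:11](=[O:3])[CH2:5][C:8]#[C:10][CH2:7][OH:1]>>[O+:3]#[C-:11].[C:10](=[C:8]=[CH2:5])=[CH2:7].[OH2:1]`

Which carbon of the alkyne is most negative at the transition state, of the three places along the path?

As drawn, the chain carries an aldehyde at one end and a hydroxyl group at the other, with a methylene on each side of the alkyne. It falls apart into carbon monoxide, butatriene and water: O1-H11 forms, while C11-H11, O1-C7 and C5-C11 break.

In the calculation, where the path ends, the product molecules lie side by side in one complex.

Reactant end of the path, transition state, product end: in that order, the named atoms' IAO charges, at B3LYP-D3(BJ)/def2-SVP, in e: O3 -0.36, -0.24, -0.16; C11 0.28, 0.17, 0.18; H11 0.09, 0.26, 0.34; O1 -0.52, -0.52, -0.68; C7 -0.04, -0.07, -0.29; C10 -0.07, -0.20, -0.03; C8 -0.06, 0.03, -0.03; C5 -0.31, -0.38, -0.30.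

C10 is the alkyne carbon next to the methylene that bears the hydroxyl group, and of the three places it is at the transition state that C10 is most negative: by 0.13 e against the reactant end of the path, by 0.17 e against the product end. C11 is the aldehyde carbon, bonded to O3, H11 and the methylene C5; on the way to the transition state C10 and C11 have become more negative by 0.13 e and 0.11 e: the two largest such shifts among the named atoms. H11 is the aldehyde hydrogen, which leaves C11 for the hydroxyl oxygen O1, and the largest shift toward positive charge among the named atoms on the way to the transition state is H11's: 0.17 e.

Again reactant end, transition state, product end of the path: the Wiberg orders (IAO basis, at B3LYP-D3(BJ)/def2-SVP) of the bonds that change: O1-H11 0.00, 0.45, 0.84; C11-H11 0.90, 0.45, 0.04; O1-C7 0.98, 0.58, 0.02; C5-C11 0.96, 0.42, 0.00; C11-O3 1.96, 2.23, 2.52; C7-C10 1.04, 1.30, 1.85; C10-C8 2.79, 2.34, 2.02; C8-C5 1.06, 1.41, 1.85.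

A synchronicity of 1 would mean that the bonds that form or break (O1-H11, C11-H11, O1-C7 and C5-C11) have all gone through the same share of their change in bond order at the transition state; it is 0.94, and the bonds that only change their order are not counted in it.

Added up over the changing bonds that end at one atom, the Wiberg orders at the reactant end of the path, at the transition state and at the product end come to: C10 (C7-C10 and C10-C8): 3.83, 3.64, 3.87, lowest at the transition state; C11 (C11-H11, C5-C11 and C11-O3): 3.82, 3.10, 2.56, at the transition state neither lowest nor highest by as much as 0.10; H11 (O1-H11 and C11-H11): 0.90, 0.90, 0.88, the same within 0.10 at all three.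

Lowest at the transition state, by 0.10 or more against both ends, in 95, neither lowest nor highest by that much in 5, highest in 0: that is how the sum of the orders of an atom's changing bonds stands in every 100 named atoms, in the steps computed for this set as this one was, that have two or more such bonds and are more negative at the transition state than at either end of the path; C10 is among the 95 with the lowest sum at the transition state.

For the break-up of the aldehyde chain into its three fragments the calculation gives a 70.6 kcal/mol barrier in electronic energy above the minimum at the reactant end of the path at ωB97M-V/def2-TZVP//B3LYP-D3(BJ)/def2-SVP in the gas phase.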